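In `C[C:8](=O)[CH2:5]/[C:9](N)=[CH:3]/C>>C[C:8](=O)[CH:3](C)[C:9](N)=[CH2:5]` the bond to be made is C8-C3 and the bond to be broken is C5-C8. The acetyl group stands on C5 in the reactant and on C3 in the product. Two further bonds change in the same step: C5-C9 rises to a double bond and C9-C3 drops to a single bond. The amino group stays on C9, the methyl group stays on C3, and C5 becomes a methylene end.

At the saddle point the reacting atoms C8, C5, C9 and C3 form a ring of four atoms. That shape carries no energy with it. How high does this saddle point stand above `C/C=C(\N)CC(C)=O`? And how far does that number differ from level to level?

The saddle point and the minima on both sides were optimised at B3LYP-D3(BJ)/def2-SVP in the gas phase. The other two levels, B3LYP/def2-SVP and M06-2X/def2-TZVP, are single points on those geometries. The first of these carries the same basis set as the geometry's own level; the second differs in both parts of its name. Before any number, the convention has to be fixed: energies are given in electronic energy at B3LYP-D3(BJ)/def2-SVP in the gas phase, unless something else is named, and a barrier is counted from the minimum at the reactant end of the path.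

A sceptic asks for the differences ahead of the heights. What happens on leaving the geometry's own level for the one with the same basis set? Going from B3LYP-D3(BJ)/def2-SVP to B3LYP/def2-SVP//B3LYP-D3(BJ)/def2-SVP, in electronic energy in the gas phase, raises the barrier, counted from the minimum at the reactant end of the path, by 1.3 kcal/mol. And for the level whose name differs in both parts? Going from B3LYP-D3(BJ)/def2-SVP to M06-2X/def2-TZVP//B3LYP-D3(BJ)/def2-SVP, in electronic energy in the gas phase, raises the barrier, counted from the minimum at the reactant end of the path, by 2.4 kcal/mol.

Those two answers are differences. What is the height itself at each level? On the geometries optimised at B3LYP-D3(BJ)/def2-SVP, the saddle point's and those of the minima on both sides, the barrier in electronic energy above the minimum at the reactant end of the path in the gas phase comes to 51.3 kcal/mol at B3LYP-D3(BJ)/def2-SVP, 52.6 kcal/mol at B3LYP/def2-SVP and 53.7 kcal/mol at M06-2X/def2-TZVP.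

One question remains, and it concerns the two ends of the path. The two structures hold the same atoms, joined differently, so what has to be known is the energy between two minima. The calculation arrives at a reaction energy in electronic energy between the minima at the two ends of the path at B3LYP-D3(BJ)/def2-SVP in the gas phase that comes to 1.9 kcal/mol. Next stands a reaction energy in electronic energy between the minima at the two ends of the path at B3LYP/def2-SVP//B3LYP-D3(BJ)/def2-SVP in the gas phase that comes to 3.1 kcal/mol. Then comes a reaction energy in electronic energy between the minima at the two ends of the path at M06-2X/def2-TZVP//B3LYP-D3(BJ)/def2-SVP in the gas phase that comes to 1.3 kcal/mol.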